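How high is the barrier for this pair, and how much new bonding stands at the saddle point? Here is the step as drawn: `N1(CCn2c1nc(CC)c2C(N(CC=C)C[CH:6]=[CH2:5])=O)c1c(C)cc(C)cc1C.c1(F)ccc(cc1)[C:8]#[N+:3][O-:2]>>Cc1cc(cc(C)c1N1CCn2c1nc(c2C(=O)N(C[C@H:6]1[CH2:5][C:8](=[N:3][O:2]1)c1ccc(F)cc1)CC=C)CC)C`. Read left to right, the step is a cycloaddition of a nitrile oxide to a terminal alkene.

As a synthetic chemist, I begin with the labelled atoms. The substrate has an amide nitrogen bearing two allyl arms, and the labels mark one of them. C5 is the terminal methylene of that arm, and C6 is the alkene carbon joined to the methylene on nitrogen. The other arm carries no labels and is drawn unchanged in the product. The amide carbonyl is attached to a fused ring system bearing an ethyl group and a trimethylphenyl ring, and none of those atoms is labelled. In the fluorophenyl nitrile oxide, C8 bears the fluorophenyl ring and N3 lies between C8 and O2. O2 carries the formal negative charge and N3 the formal positive one.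

Two bonds form: C5-C8 and C6-O2. The product carries a new five-membered ring holding one oxygen and one nitrogen. C5-C6 becomes a single bond. C8-N3 is drawn triple on the left and double on the right, while N3-O2 is drawn single on both sides.

That leaves three questions about the transition state. How long are the two new bonds there? How much bonding do the drawn bonds show? Which partner gives up electrons? The origin of both geometries and energies is OrbMol v2, a neural network potential. The potential was built to copy ωB97M-V/def2-TZVPD. Energies and geometries both include a correction from a small network trained on similar steps at the potential's target DFT level.

The calculation places C5-C8 at 2.15 Å and C6-O2 at 2.30 Å in the transition state. Next to that, the finished ring has a C5-C8 length of 1.50 Å at the path's end, with a C6-O2 distance of 1.45 Å at the path's product end.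

Lengths are one measure, and bond orders are another. Here, GFN2-xTB yielded both the charges and the Wiberg bond orders. The two new bonds show a C5-C8 bond order of 0.27 at the saddle and a C6-O2 bond order of 0.18. Among the bonds drawn on the left, the same structure has a C5-C6 bond order of 1.69, a C8-N3 bond order of 2.08 and an N3-O2 bond order of 1.36.

And the electrons? The substrate has given up electron density at the saddle point, and the fluorophenyl nitrile oxide has taken up electron density at the saddle point.

Now for the height of the climb. For the energies, the zero is the separated molecules, with gas-phase electronic energy. The computation yields a barrier that comes to 9.5 kcal/mol. One starting conformer underlies the barrier.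

And on the product side? Across the whole step, the computed result is an energy of reaction of -53.4 kcal/mol, between the isolated, relaxed molecules of both sides.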